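Bonds to make and break: in `C[C:9]#[N+:2][N-:3][C:8](c1ccccc1Cl)=[C:7](C)[CH3:1]>>C/[CH:9]=[N:2]/[N:3]=[C:8](/c1ccccc1Cl)[C:7](C)=[CH2:1]`, H1-C9 forms and H1-C1 breaks. As drawn, from left to right, this step is a [1,6] shift of hydrogen from a methyl group, cis to the dipole on the far carbon of the vinyl group, to the nitrile carbon of an N-vinyl nitrile imine, giving an azine. This shift is one of two rival steps of this nitrile imine, and this calculation does not show it to beat the other, ring closure to a 4H-pyrazole.

The left side is the nitrile imine, neutral overall and drawn with a formal plus on N2 and a formal minus on N3. C9 is its nitrile carbon, joined to N2 by a triple bond, and it bears a methyl group. An ortho-chlorophenyl ring sits on C8, with the chlorine on the ring carbon next to the one bonded to C8. C7 holds two methyl groups. C1 is the carbon of one of them, and H1 is one of its three hydrogens. Counting along the chain from C1 through C7, C8, N3 and N2 to C9 gives six atoms, with the two ends of the shift at C1 and C9.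

The right side is the azine, drawn with no formal charges. C9 now holds the former H1, which takes it from two neighbours to three. N2-C9 is drawn double, where the left side has it triple. C8-N3 rises to a double bond. C7-C8 drops to a single bond. C1-C7 rises to a double bond, and C1, left with two hydrogens, is now a methylene end.

A reaction energy here is the product side's energy less the reactant side's, taken between the reactant and the product, each at its lowest located minimum; everything here is at B3LYP-D3(BJ)/def2-SVP in the gas phase, the geometries and harmonic frequencies too; the class is one in which one molecule becomes another; 298.15 K, every species an ideal gas at 1 atm; the entropy term means minus the temperature times the entropy of the product side less that of the reactant side, so lost entropy shows as a plus. For this step the calculation gives a reaction energy of -17.4 kcal/mol in electronic energy and of -15.6 kcal/mol in free energy: its correction is +1.8 kcal/mol. The number of molecules stays the same, so translation and nearly all rotation carry over: the entropy term alone comes to +1.8 kcal/mol. Across all classes, over 17,607 computed steps in which one molecule becomes another (none larger than 26 non-hydrogen atoms), +0.1 kcal/mol is the median correction, and from -1.6 kcal/mol to +3.1 kcal/mol lie four in five; a step of an unknown class can go by the rule by the count of molecules: its electronic reaction energy alone, with a margin of 3.0 kcal/mol. For the 99 steps counted in this class alone the correction has a median of +1.4 kcal/mol and spans +0.6 kcal/mol to +2.5 kcal/mol in four cases of five; this step lies inside that range. The class's own rule puts the reaction energy in free energy of a further step of the class at its electronic reaction energy plus 1.4 kcal/mol, margin 1.1 kcal/mol (how far that range reaches from its median: at least four in five of the counted steps stay within that margin); such a margin covers the correction alone and says nothing of how accurate either reaction energy is; the class's margin, 1.1 kcal/mol, is more than half of its median correction's 1.4 kcal/mol: the class's rule tells the sign of the correction rather than its size. This step by the count of molecules: -17.4 kcal/mol unchanged, against -15.6 kcal/mol from the calculation, a gap of 1.8 kcal/mol, inside the count's margin of 3.0 kcal/mol. The class's rule on this step: -17.4 kcal/mol plus 1.4 kcal/mol gives -16.0 kcal/mol, which lies 0.4 kcal/mol from the computed -15.6 kcal/mol, inside the class's margin of 1.1 kcal/mol; the nearer estimate is the class's. With the geometries unchanged, a better level, ωB97M-V/def2-TZVP, gives this step an electronic reaction energy of -25.3 kcal/mol.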